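Look at the reactant with me, `C=[C:2]([CH3:6])[C:8](=[NH2+])O[CH2-:1]`, and at what it becomes, `C=[C:2]=[C:8](N)O[CH2:1][CH3:6]`. The forecaster pictured a substitution at the methyl carbon, in which the carbanion would act as the attacking centre and the alkene carbon would be the group that departs. As drawn, C1 carries a formal negative charge and sits on the oxygen, while the nitrogen carries the formal positive charge. The methyl carbon C6 is bonded to C2. In the product C6 is bonded to C1, so C1-C6 forms and C6-C2 breaks, and the nitrogen is drawn as a neutral amino group.

What did the forecaster make of the energetics? It reasoned that a reactant with separated charges would lie at high energy in the gas phase, and that the neutral product should make the step strongly downhill. The forecaster argued that this release and the cancelling of the charges should pull the transition state toward the reactant side, and that they should bring the barrier down. Against this, the forecaster thought that a vinylic carbon would depart poorly, and that the cyclic arrangement would suit a substitution geometry at C6 badly. The forecaster concluded that the two sides would balance at a moderate barrier. For the geometry, it reasoned that C1-C6 should still be long at the saddle point, and that C6-C2 should be only a little stretched.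

Now to the optimised structures, beginning with the geometry. You start from C6-C2 measuring 1.51 Å at the reactant end of the path, and you end with C1-C6 measuring 1.52 Å at the product end of the path. Where does the methyl group sit in between? The saddle point has C1-C6 measuring 2.05 Å at the transition state. On this new bond, the forecast of 2.20 Å for C1-C6 is 0.15 Å longer than the calculated value and counts as a hit. The other contact of the methyl carbon appears as C6-C2 measuring 1.94 Å. The forecast of 2.00 Å for C6-C2 is 0.06 Å longer than the calculated value and counts as a hit.

How far has each bond come? A word on conventions: charges are IAO charges and bond orders are Wiberg bond orders in the IAO basis, at B3LYP-D3(BJ)/def2-SVP. In these terms C1-C6 has covered 49% of the way to its product bond order at the transition state, and C6-C2 has covered 48% of the way to its product bond order. The calculation also assigns a synchronicity of 0.99 at the transition state. As for where the saddle point lies along the way, the blind forecast that the transition state would be early does not hold: the saddle point is central.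

That leaves the energies, and you need the convention here too: the level is ωB97M-V/def2-TZVP//B3LYP-D3(BJ)/def2-SVP in the gas phase and the energies are given in electronic energy, unless something else is named; a barrier is counted from the minimum at the reactant end of the path. The whole step comes with a -41.2 kcal/mol reaction energy in electronic energy between the minima at the two ends of the path at ωB97M-V/def2-TZVP//B3LYP-D3(BJ)/def2-SVP in the gas phase. How high is the climb? The same geometries yield a barrier in electronic energy above the minimum at the reactant end of the path at M06-2X/def2-TZVP//B3LYP-D3(BJ)/def2-SVP in the gas phase that comes to 38.8 kcal/mol. The reference value is a barrier in electronic energy above the minimum at the reactant end of the path at ωB97M-V/def2-TZVP//B3LYP-D3(BJ)/def2-SVP in the gas phase that comes to 36.5 kcal/mol. For the height of that climb, the blind forecast of 24.0 kcal/mol for the barrier in electronic energy above the minimum at the reactant end of the path at ωB97M-V/def2-TZVP//B3LYP-D3(BJ)/def2-SVP in the gas phase lies 12.5 kcal/mol under the calculated value.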